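Start at the reactant end of the path, where every bond still stands as drawn in the sultine `O=[S@@:1]1[O:4][CH2:9][CH:3]=[CH:8][C@@H:2]1c1ccco1`. Read round its six-membered ring: S1, O4, C9, C3, C8, C2, and back to S1. S1 is the ring sulfur, bonded to O4 and C2, and it carries one further oxygen, outside the ring and doubly bonded to it. O4 is the ring oxygen, singly bonded to S1 on one side and to the methylene carbon C9 on the other. C9 bears two hydrogens and joins C3. C3 and C8 are the two carbons of the ring's one double bond, each with a single hydrogen. C2 closes the ring: it is bonded to C8 and S1, and it carries one hydrogen and a furan ring, attached through the furan carbon next to the furan oxygen. So the furan stands directly on a reacting atom, while C9, at the other end of the carbon chain, carries hydrogens alone. S1 and C2 are both drawn as stereocentres.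

The whole step as drawn is `O=[S@@:1]1[O:4][CH2:9][CH:3]=[CH:8][C@@H:2]1c1ccco1>>O=[S:1]=[O:4].c1coc(/[CH:2]=[CH:8]/[CH:3]=[CH2:9])c1`. As drawn, from left to right, this step is a retro-hetero-Diels-Alder loss of sulfur dioxide from a sultine to a diene.

Two bonds break: C2-S1 and C9-O4. These are the two ring bonds that tie the sulfur unit to the carbon chain. One molecule goes in and two come out. S1 leaves with both of its oxygens as `O=[S:1]=[O:4]`, and O4-S1 rises to a double bond. The four carbons stay joined as a chain in the diene `c1coc(/[CH:2]=[CH:8]/[CH:3]=[CH2:9])c1`. In that chain C2-C8 rises to a double bond, C3-C9 rises to a double bond, and C8-C3 drops to a single bond. The diene is drawn with the C2-C8 double bond trans, the furan ring on C2 and a methylene end at C9. The furan ring is drawn alike on both sides of the arrow. At the saddle point the reacting atoms form a ring of six atoms, and the shape is endo.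

How far a bond has come means the share that it has made of its change in Wiberg bond order between the path's two ends; energies are electronic, at B3LYP-D3(BJ)/def2-SVP, in the gas phase, counted from the minimum at the reactant end of the path. 16.8 kcal/mol is the barrier, +3.9 kcal/mol the reaction energy. At the saddle point C2-S1 measures 2.46 Å (bond order 0.30) and C9-O4 measures 1.84 Å (bond order 0.50). The 276 steps of its class, computed alike, have a median of 55% for how far the two breaking bonds have come at the saddle point, and eight of ten lie between 53% and 57%; here it is 56% on the mean: this step lies at the upper edge of that span, within a point of its end. These steps split at their median reaction energy, +7.3 kcal/mol: the less uphill half has its saddle points at a median of 54%, the other half at 56%: in this class the bonds have come less far at the saddle points of the less uphill steps; this step is of the less uphill half. Three classes, computed alike and ordered by their median reaction energies, each with that median and, behind it, the median of how far the bonds have come at its saddle points: an addition of a singlet carbene to an alkyne (a cyclopropene forms), 207 steps: -55.8 kcal/mol, 27%; a concerted [3,3] rearrangement of an O-allylic thiono compound to the S-allylic thiolo compound, 205 steps: -11.7 kcal/mol, 42%; this step's class, 276 steps: +7.3 kcal/mol, 55%. On a next step of this step's class allow for 2 points to either side of the class's median: eight of ten or more of its steps lie within that; less far the less uphill that next step is.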